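`O=[C:2]1[O:4][C@H:6]2[CH:8]=[CH:11][C@:1]1(F)[C:5](c1ccco1)=[CH:7]2>>O=[C:2]=[O:4].F[c:1]1[cH:11][cH:8][cH:6][cH:7][c:5]1-c1ccco1`

`O=[C:2]1[O:4][C@@H:6]2[CH:8]=[CH:11][C@@:1]1(Cl)[C:5](c1ccco1)=[CH:7]2>>O=[C:2]=[O:4].Cl[c:1]1[cH:11][cH:8][cH:6][cH:7][c:5]1-c1ccco1`

Taken from left to right as drawn, each of the two reactions is a retro-Diels-Alder loss of carbon dioxide from the bicyclic adduct of a 2-pyrone and an alkyne.

Both the fluoro member and the chloro member start from one bicyclic skeleton and end in carbon dioxide and a benzene ring that carries a furan ring. The left-hand side of each is a single molecule in which two bridgehead carbons, C1 and C6, are joined by three bridges. One bridge is the lactone unit of C2 and O4, with C2 bearing the carbonyl oxygen. The second is the double bond C11-C8. The third is the double bond C5-C7, with the furan ring on C5. The right-hand side of each is two molecules. Two bonds break: C1-C2 and C6-O4. That frees the lactone bridge as carbon dioxide, and O4-C2 rises to a double bond. No pair of atoms is joined on the right that was unjoined on the left. The carbons C1, C11, C8, C6, C7 and C5 make up the benzene ring. There, C1-C11, C1-C5, C8-C6 and C6-C7, drawn single on the left, gain double-bond character, while C11-C8 and C5-C7, drawn double on the left, become ring bonds of the benzene ring. The one group changed is the halogen: fluorine in the fluoro member, chlorine in the chloro member. On the left-hand side it is on C1, an atom whose bond to C2 breaks, and it is on neither C6 nor O4. On the right-hand side it is on C1 of the benzene ring, next to C5 and its furan ring.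

What is compared throughout is the electronic reaction energy in the gas phase; structures are not part of the comparison: reactants and products are those optimised at B3LYP-D3(BJ)/def2-SVP for both levels; a difference of 1.0 kcal/mol or less is too close to call; above that, the lower reaction energy is the more negative or less positive one; a reaction energy is, for both members, the difference between the separate, relaxed molecules of the two sides, left-hand side subtracted from right-hand side.

The fluoro member's reaction energy at B3LYP/def2-SVP amounts to -56.3 kcal/mol, the chloro member's to -57.9 kcal/mol; the difference comes to 1.6 kcal/mol, and the lower value belongs to the chloro member.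

At B3LYP-D3(BJ)/def2-SVP, -50.8 kcal/mol is computed as the reaction energy of the fluoro member, -51.8 kcal/mol as that of the chloro member; the two differ by 1.0 kcal/mol: too close to call.

Run the chloro member's reaction forwards and the fluoro member's backwards, on paper: the energy of that exchange is the chloro member's reaction energy less the fluoro member's.

Putting B3LYP-D3(BJ)/def2-SVP in place of B3LYP/def2-SVP shifts the fluoro member's reaction energy by +5.5 kcal/mol and the chloro member's by +6.1 kcal/mol; the difference was -1.6 kcal/mol and becomes -1.0 kcal/mol: a change of 0.6 kcal/mol.

From 247 reactions of this class 329 pairs were formed and counted: a pair's difference changes by a median of 0.2 kcal/mol, against 5.8 kcal/mol for a reaction energy alone, both as sizes; in eight pairs out of ten the change is 0.4 kcal/mol or less; ranking is possible at B3LYP/def2-SVP for 251 pairs: at B3LYP-D3(BJ)/def2-SVP the ranking comes out the same in 239, opposite in none, too close to call in 12; this pair was itself counted for the class.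

Looking ahead to the next pair of this class, estimate the difference at B3LYP-D3(BJ)/def2-SVP by the one at B3LYP/def2-SVP; eight times out of ten the two lie within 0.4 kcal/mol; in 239 of the 251 ranked pairs the lower member stays the same; one reaction energy alone shifts by 5.8 kcal/mol in the median, at least double the 0.2 kcal/mol of a difference; what is measured is the change of level, not the error of either level.

This pair's own difference changes by 0.6 kcal/mol between the two settings, outside the rule's 0.4 kcal/mol; the chloro member lies lower at B3LYP/def2-SVP, while at B3LYP-D3(BJ)/def2-SVP no lower member can be named.

How often such an estimate holds was counted on some computed cases of the class; for further cases it may hold less often.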